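`CC/[CH:3]=[N+:5](/C)[O-:1].C[C:9](C)=[S:6]`

The question: which bonds form and which are lost when the two molecules on the left become the one molecule on the right, and what stands at the reacting atoms? On the left, an ethyl group and one hydrogen sit on C3 and a methyl group sits on N5 of `CC/[CH:3]=[N+:5](/C)[O-:1]`, while two methyl groups sit on C9 of `C[C:9](C)=[S:6]`; the right side is `CC[C@@H:3]1[N:5](C)[O:1][C:9](C)(C)[S:6]1`. The step drawn here, read from left to right, is a 1,3-dipolar cycloaddition of a nitrone to a thiocarbonyl group.

In the nitrone, C3 and N5 share a double bond, N5 carries the formal positive charge and O1 the formal negative charge. The thiocarbonyl compound has a double bond between S6 and C9 and carries no formal charge. C3 and O1 are the two ends of the nitrone that take up new bonds, with N5 between them. Two bonds form: C3-S6 joins the carbon end of the nitrone to sulfur, and O1-C9 joins its oxygen end to the thiocarbonyl carbon. C3-N5 drops to a single bond, and S6-C9 drops to a single bond. The product is a five-membered ring of two carbons, one nitrogen, one oxygen and one sulfur, and it carries no formal charges. C3 is bonded to both nitrogen and sulfur on the right and is a stereocentre, drawn as a single configuration. C9 is bonded to both oxygen and sulfur.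

Geometries, harmonic frequencies and energies are all computed at B3LYP-D3(BJ)/def2-SVP in the gas phase; the class is one in which two molecules become one; each reaction energy is the difference between the separate, relaxed molecules of the two sides: what the product side has, less what the reactant side has. This step's reaction energy is -26.7 kcal/mol in electronic energy and -23.5 kcal/mol with zero-point energy: a correction of +3.2 kcal/mol. Every vibration keeps some energy even at absolute zero, its zero-point energy; one molecule made from two has more vibrations than the two had together. Over all 22,029 computed steps in which two molecules become one, whatever their class, none larger than 28 non-hydrogen atoms, the correction has a median of +4.5 kcal/mol, and four in five lie between +3.4 kcal/mol and +5.6 kcal/mol; without a class to go by, the estimate is the electronic reaction energy plus 4.5 kcal/mol, give or take 1.1 kcal/mol. That margin comes from the classes counted, most of them cycloadditions, and holds less often outside them. In this class by itself 40 steps are counted: a median correction of +3.5 kcal/mol, with four in five from +2.9 kcal/mol to +4.0 kcal/mol; this step's own correction lies inside that range. To estimate the reaction energy with zero-point energy of a further step of this class, add 3.5 kcal/mol to its electronic reaction energy and allow 0.6 kcal/mol, that range's farthest reach from its median; it is the correction's spread that the margin measures: how accurate the reaction energy is at this level is another matter. For this step the count of molecules alone leads to -22.2 kcal/mol, the calculation to -23.5 kcal/mol: a gap of 1.3 kcal/mol, outside the count's margin of 1.1 kcal/mol. With the class known, -26.7 kcal/mol plus 3.5 kcal/mol comes to -23.2 kcal/mol, which leaves 0.3 kcal/mol to the computed -23.5 kcal/mol, inside the class's margin of 0.6 kcal/mol; on this step the class's rule is the closer of the two.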